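The drawing is all there is to start from: `C=C[N:2]=[N+:5]=[N-:1].FC[C:7]#[CH:4]>>C=C[n:2]1[n:5][n:1][c:7](CF)[cH:4]1`. The forecaster saw these structures and the list of bonds that change, and it saw no number of the calculation. It had no energy, no distance and no bond order to lean on.

The step drawn here, read from left to right, is a 1,3-dipolar cycloaddition of an azide to an alkyne.

Partner A is `C=C[N:2]=[N+:5]=[N-:1]`, which bears N1, N2 and N5, and partner B is `[CH:4]#[C:7]CF`, which bears C4 and C7.

Reading the drawing is the easy part. N2 carries the vinyl group and is bonded to N5, and N5 is bonded to the end nitrogen N1. N5 bears a formal plus charge and N1 a formal minus charge. C4 is the end of the triple bond and keeps its hydrogen, while C7 carries the fluoromethyl group. The drawing shows two new bonds, N2-C4 and N1-C7, and none that breaks. The carbon with the fluoromethyl group goes onto the end nitrogen, and the bare carbon goes onto the nitrogen with the vinyl group. N5 picks up no new partner. The product as drawn holds a five-membered ring of three nitrogens and two carbons, with the vinyl group still on nitrogen.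

The forecaster began with the substituents, which should matter only modestly. The forecaster reasoned that the vinyl group on N2 would conjugate with the azide and slightly raise the cost of bending it. It reasoned that the fluoromethyl group on C7 would make the triple bond a marginally better partner. Neither effect should be strong, so the forecaster expected a barrier little moved by either group.

For the two forming bonds, the forecaster mistakenly reasoned that N1 would carry the most negative character of the dipole, though in an azide the more negative end is the substituted nitrogen, here N2. The forecaster judged N2 to be the more encumbered nitrogen. The forecaster judged C7 to be the more hindered carbon. It expected N2-C4 to be the shorter of the two forming bonds at the transition state, with N1-C7 the longer. Both forming bonds should still be long against the finished ring bonds, and the partners should be only modestly distorted. The forecaster concluded that the transition state would be central.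

The optimised saddle point comes next, and its two forming bonds are the place to begin. In that structure the calculation has N2-C4 at 2.19 Å at the transition state. The forecast of 2.16 Å for N2-C4 came out 0.03 Å too short, which counts as a hit. The bond to the carbon with the fluoromethyl group comes in with N1-C7 at 2.19 Å. The forecast of 2.26 Å for N1-C7 came out 0.07 Å too long, which counts as a hit. The closed ring has N2-C4 at 1.37 Å at the product end of the path and N1-C7 at 1.36 Å.

Distances give a feel for the geometry, and a chemist then wants to know how much bonding is really there. Throughout, the bond orders are of Wiberg's kind, in the IAO basis and the charges are IAO charges, at B3LYP-D3(BJ)/def2-SVP. The saddle point carries N2-C4 with a bond order of 0.28 at the transition state and N1-C7 with a bond order of 0.28. Inside the partners themselves, the same structure has N5-N1 with a bond order of 2.13 and C4-C7 with a bond order of 2.54. Set against the whole journey, N2-C4 has made 22% of its change in bond order, and N1-C7 has made 21% of its change in bond order. At the transition state, N2-C4 and N1-C7 are about equally far along. The blind forecast that the transition state would be central does not hold: the saddle point is early. Looking along the whole route, the path has a single stage.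

Now the energies. Here the level is M06-2X/def2-TZVP//B3LYP-D3(BJ)/def2-SVP in the gas phase, energies are told in electronic energy and a barrier is measured from the complex of the two partners, save where something else is named. Between the two ends of the route, the calculation gives a -68.1 kcal/mol reaction energy at M06-2X/def2-TZVP//B3LYP-D3(BJ)/def2-SVP in the gas phase, in electronic energy, between the minima at the two ends of the path. Reaching the saddle point comes at a price for each molecule, paid in bending. The electronic distortion energy of partner A at B3LYP-D3(BJ)/def2-SVP in the gas phase, 17.8 kcal/mol, is larger than that of partner B, 6.7 kcal/mol. Against that bill stands an electronic interaction energy of -12.2 kcal/mol between the two distorted partners at the transition state at B3LYP-D3(BJ)/def2-SVP in the gas phase.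

The height of the climb itself is the last item to read. In the calculation, with the saddle point and the minima on both sides kept as optimised at B3LYP-D3(BJ)/def2-SVP, the barrier in electronic energy above the complex of the two partners in the gas phase comes to 16.4 kcal/mol at B3LYP-D3(BJ)/def2-SVP, 18.9 kcal/mol at B3LYP-D3(BJ)/def2-TZVP, 20.5 kcal/mol at M06-2X/6-31G(d), 15.9 kcal/mol at PBE0-D3(BJ)/def2-SVP and 23.6 kcal/mol at M06-2X/def2-TZVP. The blind forecast of 27.0 kcal/mol for the barrier in electronic energy above the complex of the two partners at M06-2X/def2-TZVP//B3LYP-D3(BJ)/def2-SVP in the gas phase came out 3.4 kcal/mol too high.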